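In `[H]/N=[C:9]([OH:6])/[CH:1]=[C:8](\C)O>>C[C:8](O)([OH:6])[CH:1]=[C:9]=N`, C8-O6 has to be made and C9-O6 has to be broken. A carbon-oxygen bond forms, a carbon-oxygen bond breaks, a carbon-carbon single bond becomes a double bond and a carbon-carbon double bond becomes a single bond: this pattern the step shares with the other members of its class, steps that start from one molecule, all from two public data sets, all recomputed alike. Membership goes by the changing bonds and by which of them share an atom, not by what else the molecule bears; the largest member has 10 non-hydrogen atoms.

What is the reactant? It is an open chain of four carbon atoms and carries no charge. C9 bears the hydroxyl group with O6, and a double bond joins it to a nitrogen that carries one hydrogen. C1 bears one hydrogen and links C9 to C8. C8 bears a methyl group and a second hydroxyl group, and a double bond joins it to C1.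

Which atom receives the hydroxyl group? O6 leaves C9 with its hydrogen and becomes attached to C8, the carbon two bonds along the chain. At the saddle point the reacting atoms C8, O6, C9 and C1 form a ring of four atoms.

What becomes of the carbon skeleton? C8-C1 drops to a single bond, and C9-C1 rises to a double bond.

What is new in the product? C8 now bears two hydroxyl groups and a methyl group. C9 now bears no oxygen and stands between two double bonds, one to C1 and one to nitrogen.

Geometries from B3LYP-D3(BJ)/def2-SVP; on them electronic energies in the gas phase, barriers from the minimum at the reactant end of the path.

The barrier of this step: 64.4 kcal/mol at M06-2X/def2-TZVP; 60.6 kcal/mol at ωB97M-V/def2-TZVP; the move, -3.8 kcal/mol. Among the 302 steps of its class computed alike the median move is -3.6 kcal/mol; between -4.7 kcal/mol and -2.9 kcal/mol lie eight of ten: this step lies inside that span. The barrier at ωB97M-V/def2-TZVP of a next step computed alike is estimated by its barrier at M06-2X/def2-TZVP with the class's median added, give or take 1.1 kcal/mol: of the steps counted, eight of ten or more bear that out. Taken as it is, this step's barrier at M06-2X/def2-TZVP misses the one at ωB97M-V/def2-TZVP by 3.8 kcal/mol; the class's median added gives a sum of 60.8 kcal/mol, 0.2 kcal/mol away: within the allowance. This step is one of the 302 steps counted.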